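`C[C:9](C)=[CH:5][CH:8]=[O:7].c1coc([CH:3]=[CH2:4])c1`

Two methyl groups sit on C9 of `C[C:9](C)=[CH:5][CH:8]=[O:7]`, a carbon double-bonded to C5, and at the other end of that chain C8 carries the carbonyl oxygen O7. In `c1coc([CH:3]=[CH2:4])c1` a furan ring sits on C3, and its neighbour C4 is a terminal methylene. The whole step is drawn as `C[C:9](C)=[CH:5][CH:8]=[O:7].c1coc([CH:3]=[CH2:4])c1>>C[C:9]1(C)[CH:5]=[CH:8][O:7][CH2:4][C@@H:3]1c1ccco1`. As drawn, from left to right, this step is a hetero-Diels-Alder reaction of a heterodiene with an alkene.

C9-C3 and O7-C4 are the two bonds that form, and a six-membered ring closes that holds C9, C5, C8, O7, C4 and C3. C5-C8 rises to a double bond, while C9-C5, C8-O7 and C3-C4 each drop to a single bond. C9 ends up as a quaternary carbon.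

The forecaster reasoned that the two new bonds would close at once, through a single transition state with no intermediate. The forecaster reasoned that neither end of the forming ring would have a strong electronic match, so that the two bonds should grow in a balanced way. The forecaster thought that the two methyl groups on C9 and the furan ring on C3 would make C9-C3 the harder contact. O7-C4 was expected to change before C9-C3, because the methylene end and the oxygen should meet more freely. The transition state should sit roughly midway, with the barrier set by the weak match and by the quaternary carbon to be built.

Unless something else is named, an energy here is an electronic energy at B3LYP-D3(BJ)/def2-SVP in the gas phase and a barrier is counted from the complex of the two partners. The path computed for this step runs through the exo saddle point. By bond order is meant the Wiberg bond order in the IAO basis, by charge the IAO charge. The atoms to look at are the pair C9 and C3 and the pair O7 and C4. 2% into the stretch of the path in which the bonds change, the electronic energy at B3LYP-D3(BJ)/def2-SVP in the gas phase stands at 14.6 kcal/mol above the complex of the two partners; C9-C3 is 2.74 Å long (bond order 0.04), O7-C4 is 2.38 Å long (0.07).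

Where does the transition state lie? The transition state is reached at 51% of the stretch of the path in which the bonds change. In terms of bond order, the blind forecast that the transition state would be central holds: at the transition state the two forming bonds stand, on average, at 43% of their change in bond order; under 40% counts as early and over 60% as late, so it is central; the per cent of the stretch measures something else, the place on the way. For the height of that saddle point, the calculation gives a barrier of 35.2 kcal/mol above the complex of the two partners, in electronic energy at ωB97M-V/def2-TZVP//B3LYP-D3(BJ)/def2-SVP in the gas phase. The path's own energies put the climb at a barrier of 31.3 kcal/mol above the complex of the two partners, in electronic energy at B3LYP-D3(BJ)/def2-SVP in the gas phase. The blind forecast of 22.0 kcal/mol for the barrier in electronic energy above the complex of the two partners at B3LYP-D3(BJ)/def2-SVP in the gas phase lies 9.3 kcal/mol under the calculated value.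

Do C9-C3 and O7-C4 change in one sweep or one after the other? C9-C3 has made half of its change by 59% of the stretch of the path in which the bonds change; O7-C4 has made half of its change by 52% of that stretch. The blind forecast that O7-C4 would change before C9-C3 along the path has the numbers leaning in its favour: they put O7-C4 ahead, though not by enough on every measure for a firm call. On the form of the path, the forecast that the path would run in one stage holds: the path runs in one stage.

Attention returns to C9 and C3, and to O7 and C4. 95% into the stretch of the path in which the bonds change, the electronic energy at B3LYP-D3(BJ)/def2-SVP in the gas phase stands at 2.9 kcal/mol above the complex of the two partners; C9-C3 is 1.80 Å long (bond order 0.84), O7-C4 is 1.49 Å long (0.91). At 95% of that stretch the path is not yet at its end: the energy there lies 18.8 kcal/mol above the minimum at the product end of the path. The computed balance of the step is a reaction energy that comes to -15.9 kcal/mol between the minima at the two ends of the path, in electronic energy at B3LYP-D3(BJ)/def2-SVP in the gas phase.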